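`COC[CH2:8][C:2][O:4]C`

Study notes, one small open-chain carbene. On the carbene carbon C2 sits a methoxy group, joined through O4; on its neighbour C8 sit a methoxymethyl group and two hydrogens, one of them named H8. The step as drawn: `COC[CH2:8][C:2][O:4]C>>COC/[CH:8]=[CH:2]\[O:4]C`. The step drawn here, read from left to right, is a 1,2-shift of hydrogen in a singlet carbene.

Reactant, atom by atom. C2 is bonded to two atoms in the drawing, C8 and O4, and carries no hydrogen. C8 is a saturated carbon with four single bonds: to C2, to H8, to a second hydrogen and to the methylene carbon of the methoxymethyl group. That methylene carbon links C8 to the second oxygen of the molecule, which stands two bonds away from C8 and carries a methyl group. O4 carries a methyl group as well. The skeleton is one unbranched chain of seven heavy atoms, five carbons and two oxygens, with a methyl group at each end and no ring anywhere. One molecule stands on each side of the arrow, and the two sides hold the same atoms.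

Three atoms react: H8, C8 and C2. H8-C8 breaks. The product, `COC/[CH:8]=[CH:2]\[O:4]C`, is an enol ether, and H8-C2 is its new bond, while C8-C2 rises to a double bond. C2 now bears the former H8 and the methoxy group, and C8 bears its remaining hydrogen and the methoxymethyl group. As drawn, the methoxy and methoxymethyl groups stand cis across the double bond. The methylene carbon, the second oxygen and both methyl groups keep the bonds they had in the reactant.

B3LYP-D3(BJ)/def2-SVP, gas phase, for energies, geometries and harmonic frequencies alike; in this class one molecule passes through the saddle point, and both barriers count from the reactant at its lowest located minimum. Vibrations keep half a quantum each even at absolute zero: the zero-point energy; its change on the way to the saddle point goes into the barrier. A correction of -2.4 kcal/mol leads from 21.6 kcal/mol in electronic energy to 19.2 kcal/mol with zero-point energy. Four in five of 117 counted reactions of the class show a correction from -2.6 kcal/mol to -1.6 kcal/mol, median -2.0 kcal/mol. For a further reaction of the class: its electronic barrier less 2.0 kcal/mol, margin 0.6 kcal/mol: enough in at least four of five counted reactions. What the median correction gives here, 19.6 kcal/mol, misses the computed 19.2 kcal/mol by 0.4 kcal/mol: inside the margin.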